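Read as drawn, `CC(=O)[N-:5]/[N+:4](C)=[N:9]/C.C1CC1[CH:3]=[CH2:7]>>CC(=O)[N:5]1[N:4](C)[N:9](C)[CH2:7][C@@H:3]1C1CC1` places an acetyl group on N5, methyl groups on N4 and N9, and a cyclopropyl group on C3, with C7 an unsubstituted methylene end.

The step drawn here, read from left to right, is a 1,3-dipolar cycloaddition of an azimine to an alkene.

The azimine is an open chain of three nitrogen atoms, N5, N4 and N9. N5 carries the formal negative charge, N4 carries the formal positive charge, and N4 is double-bonded to N9. In the alkene, C3 bears one hydrogen beside its cyclopropyl group and is double-bonded to C7, which bears two hydrogens. The two ends of the nitrogen chain, N5 and N9, are the atoms that bond to the alkene carbons. N9-C7 forms, and N5-C3 forms in the same step. C7-C3 drops to a single bond, and N9-N4 drops to a single bond. The product is a five-membered ring of three nitrogens and two carbons, with the formal charges gone and a new stereocentre at C3.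

One level throughout, B3LYP-D3(BJ)/def2-SVP, gas phase, geometries and harmonic frequencies included; in this class two molecules meet at the saddle point; each barrier is taken from the separated molecules. This step's numbers are for its exo transition state. To the electronic barrier is added the change in zero-point energy, the energy that a molecule's vibrations keep even at absolute zero. For this step the calculation gives 5.2 kcal/mol in electronic energy and 6.9 kcal/mol with zero-point energy: its correction is +1.7 kcal/mol. +1.6 kcal/mol is the median correction over 198 of the class's steps, and +1.2 kcal/mol to +2.0 kcal/mol holds four in five of them; the step told here lies inside that range. Adding 1.6 kcal/mol to the electronic barrier of each of these steps gave the one with zero-point energy to within 0.4 kcal/mol in at least four cases in five: the margin to keep. Here: 6.8 kcal/mol by the sum, 6.9 kcal/mol by the calculation: 0.1 kcal/mol apart, inside the margin. B3LYP-D3(BJ)/def2-SVP puts this step's electronic barrier too low: on the same geometries ωB97M-V/def2-TZVP gives 12.4 kcal/mol.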